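`CC(C)/[CH:2]=[S+:7]/[O-:5].C[C:1]#[C:9]c1cccnc1`

Read the groups off the drawing: an isopropyl group and one hydrogen sit on C2 of the sulfine, a methyl group sits on C1 of the alkyne, and a pyridine ring sits on C9: `CC(C)/[CH:2]=[S+:7]/[O-:5].C[C:1]#[C:9]c1cccnc1>>CC(C)[C@H:2]1[S:7][O:5][C:1](C)=[C:9]1c1cccnc1`. As drawn, from left to right, this step is a 1,3-dipolar cycloaddition of a sulfine (a thiocarbonyl oxide) to an alkyne. This sulfine has two forms, and this step starts from the one with the larger group on carbon across from the oxygen; its barrier and reaction energy count from that form alone. In the sulfine `CC(C)/[CH:2]=[S+:7]/[O-:5]`, C2 is double-bonded to S7 and S7 is joined to O5, with a formal positive charge on S7 and a formal negative charge on O5. The chain of C2, S7 and O5 has carbon at one end and oxygen at the other. In the alkyne `C[C:1]#[C:9]c1cccnc1`, C1 and C9 share the triple bond, and the pyridine ring joins C9 through a ring carbon with a single ring carbon between it and the ring nitrogen. Two bonds form in this step: C2-C9 links the carbon end of the sulfine to the alkyne carbon with the pyridine ring, and O5-C1 links the oxygen end to the alkyne carbon with the methyl group. C2-S7 drops to a single bond, and C9-C1 drops to a double bond. The product `C[C:1]1=[C:9](c2cccnc2)[C@@H:2](C(C)C)[S:7][O:5]1` has a new ring of five atoms, C2, S7, O5, C1 and C9, and S7 and O5 carry no formal charge. C2 is drawn there with a fixed configuration. Electronic energies in the gas phase, barriers from the complex of the two partners; both levels on geometries from B3LYP-D3(BJ)/def2-SVP. The barrier of this step: 19.8 kcal/mol at B3LYP-D3(BJ)/def2-SVP; 25.5 kcal/mol at B3LYP-D3(BJ)/def2-TZVP; the move, +5.7 kcal/mol. For that change the class's median is +4.8 kcal/mol over 50 steps computed alike; eight of ten lie between +3.8 kcal/mol and +5.7 kcal/mol; this step lies at the upper edge of that span. What to allow for on a next step of this class computed alike: 1.0 kcal/mol around the barrier at B3LYP-D3(BJ)/def2-SVP with the class's median added, as in eight of ten or more of these steps. This step's own barriers, 19.8 kcal/mol at B3LYP-D3(BJ)/def2-SVP and 25.5 kcal/mol at B3LYP-D3(BJ)/def2-TZVP, differ by 5.7 kcal/mol; the sum with the median, 24.6 kcal/mol, is 0.9 kcal/mol off, within the allowance. This step is one of the 50 steps counted.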